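`C[C:8](=O)[O:9]/[CH:7]=[C:6](/[N+](=O)[O-])[C:5](C)=[O:2]>>C[C:8](=O)[O:2]/[C:5](C)=[C:6](/[N+](=O)[O-])[CH:7]=[O:9]`

`C[C:8](=O)[O:9]/[CH:7]=[C:6](/CC#N)[C:5](C)=[O:2]>>C[C:8](=O)[O:2]/[C:5](C)=[C:6](/CC#N)[CH:7]=[O:9]`

Each of the two reactions drawn here, read from left to right, is a 1,5-shift of an acyl group between the two oxygens of an enol ester of a 1,3-dicarbonyl compound.

Only the group on C6 differs: a nitro group, bound through its nitrogen, in the nitro member, and a cyanomethyl group, a methylene carbon carrying the cyano group, in the cyanomethyl member. Note to self on the rest, which is shared. Each reactant has an acetyl group on O9, with C8 as its carbonyl carbon. O9 is bonded to C7, a carbon with one hydrogen, and C7 is double-bonded to C6. C6 also carries C5, the carbonyl carbon of a methyl ketone, with O2 as its oxygen. The reacting chain runs O2, C5, C6, C7, O9, and the acetyl group shifts from one end to the other: O2-C8 forms and O9-C8 breaks. Along the chain, C5-C6 rises to a double bond, C7-O9 rises to a double bond, O2-C5 drops to a single bond and C6-C7 drops to a single bond. The changed group stands on C6, the middle atom of that chain. C6 is bonded directly to C5 and C7, two bonds from O2 and from O9. Each product is again an enol ester: the acetyl group sits on O2, C5 carries its methyl group and a double bond to C6, and C7 with O9 is an aldehyde group. C6 still holds the group it started with.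

Gaps of 1.0 kcal/mol or less are left uncalled; the energies in both media rest on the geometries optimised in the gas phase; every barrier below is an electronic energy at B3LYP-D3(BJ)/def2-SVP; either member's barrier starts from the reactant at its lowest located minimum.

In the gas phase one finds a barrier of 10.0 kcal/mol for the nitro member and of 18.0 kcal/mol for the cyanomethyl member, a gap of 8.0 kcal/mol with the nitro member as the lower.

The barriers in a conductor-like polarizable continuum model of acetonitrile are 11.8 kcal/mol for the nitro member and 18.0 kcal/mol for the cyanomethyl member; between the two lies a gap of 6.2 kcal/mol, the nitro member being the lower.

Going from the gas phase to the conductor-like model of acetonitrile, the barrier of the nitro member moves by +1.8 kcal/mol, that of the cyanomethyl member by 0.0 kcal/mol; the cyanomethyl member's barrier less the nitro member's makes a gap of +8.0 kcal/mol before the change and of +6.2 kcal/mol after, a move of 1.8 kcal/mol.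

With 311 pairs of 235 reactions of this class counted, the sizes of the moves have these medians: 0.5 kcal/mol for a barrier, 0.3 kcal/mol for a gap; for eight of ten gaps the move is 0.8 kcal/mol or less; counted over the 175 pairs whose gap is called in the gas phase: the same order in the conductor-like model of acetonitrile in 149, the other order in none, too close to call in 26; the count takes in this pair too.

If a further pair of this class is in question, take the gap in the gas phase as the estimate of the gap in the conductor-like model of acetonitrile, usually to within 0.8 kcal/mol; a single barrier moves further, though by less than twice as much: 0.5 kcal/mol in the median against 0.3 kcal/mol; these numbers are on the change of medium alone, not on how true the continuum model is.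

With 1.8 kcal/mol, the move of this pair's gap lies beyond the allowance of 0.8 kcal/mol; the order of the two holds, with the nitro member the lower in the gas phase as in the conductor-like model of acetonitrile.

How often such an estimate holds was counted on some computed cases of the class; for further cases it may hold less often.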